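`C=C1[C-:9](C)[C@@H:8](N)[N+:1]1=C`

C8-N1 and C9-C8 are the bonds at stake in `C=C1[C-:9](C)[C@@H:8](N)[N+:1]1=C>>C=C(/[C:9](C)=[CH:8]/N)[N:1]=C`. Sorted by what happens to the bonds, this step stands with steps that start from one molecule, from a public data set, recomputed alike, in which likewise a carbon-nitrogen bond breaks and a carbon-carbon single bond becomes a double bond. Of a structure only the changing bonds, and which of them have an atom in common, decide on membership; 10 non-hydrogen atoms is the largest member's size.

What is the starting molecule? It is a single four-membered ring closed by N1, C8, C9 and one unlabelled carbon. That unlabelled carbon bears an exocyclic methylene group.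

Where do the formal charges stand? N1 carries the positive charge, and a double bond links it to a second methylene group outside the ring. C9 carries the negative charge and a methyl group.

What sits at C8? This ring atom bears one hydrogen and an amino group, and it is a stereocentre as drawn.

What does the step do to the ring? C8-N1 breaks, and the ring opens between those two atoms. C9-C8 rises to a double bond.

What is new in the product? It is an open chain, `C=[N:1]C(=C)/[C:9](C)=[CH:8]/N`, and it carries no formal charge. N1 is now bonded to two carbons only, and C8 is a doubly bonded carbon with its hydrogen and amino group, no longer a stereocentre. C9 is its doubly bonded partner and bears the methyl group.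

Counted from the minimum at the reactant end of the path: electronic energies, gas phase, geometries from B3LYP-D3(BJ)/def2-SVP throughout. This step's barrier is 3.5 kcal/mol at M06-2X/def2-TZVP and 3.0 kcal/mol at ωB97M-V/def2-TZVP: it moves by -0.5 kcal/mol. Eight of ten of the 87 steps of its class computed alike show a move between -1.5 kcal/mol and -0.3 kcal/mol, with a median of -0.9 kcal/mol: this step lies inside that span. Take the barrier at M06-2X/def2-TZVP of a next step computed alike and add the median of its class; the barrier at ωB97M-V/def2-TZVP should lie within 0.6 kcal/mol of that: of the steps counted, eight of ten or more bear that out. Left as it stands, this step's 3.5 kcal/mol at M06-2X/def2-TZVP lies 0.5 kcal/mol from its barrier at ωB97M-V/def2-TZVP; the class's median added gives a sum of 2.6 kcal/mol, 0.4 kcal/mol away: within the allowance. The 87 steps counted include this step.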